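Bromine is the single substituent on the nitrile oxide `Br[C:8]#[N+:2][O-:6]`: it sits on C8, which also carries a triple bond to N2. The chain continues from N2 to O6, with the formal positive charge on N2 and the formal negative charge on O6. The partner, formaldehyde `[CH2:3]=[O:4]`, has two hydrogens on C3 and a double bond from C3 to O4, and it bears no other group at either reacting atom. The step as drawn is `Br[C:8]#[N+:2][O-:6].[CH2:3]=[O:4]>>Br[C:8]1=[N:2][O:6][CH2:3][O:4]1`. As drawn, from left to right, this step is a 1,3-dipolar cycloaddition of a nitrile oxide to a carbonyl group.

Two bonds form, and each joins one end of the three-atom chain to one end of the carbonyl group. C8-O4 is the new bond between the carbon end of the nitrile oxide and the carbonyl oxygen. O6-C3 is the new bond between the oxygen end of the nitrile oxide and the carbonyl carbon. At the saddle point, the reacting atoms form a ring of five atoms. O4-C3 drops to a single bond, and C8-N2 is drawn as a triple bond on the left and a double bond on the right. The bromine on C8 and the two hydrogens on C3 stay in place.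

New in the product `Br[C:8]1=[N:2][O:6][CH2:3][O:4]1` is a five-membered ring, closed through C8, N2, O6, C3 and O4, and the formal charges are gone. C8 now bears bromine, O4 and the double bond to N2, while C3 is a methylene carbon between O4 and O6.

The geometries come from B3LYP-D3(BJ)/def2-SVP; the barriers, electronic energies in the gas phase, count from the separated molecules. -3.5 kcal/mol: by so much this step's barrier moves from B3LYP/def2-SVP, 11.5 kcal/mol, to B3LYP-D3(BJ)/def2-SVP, 8.0 kcal/mol. Over 47 steps of the class, computed alike, that change has a median of -5.5 kcal/mol; its middle eight tenths run from -6.6 kcal/mol to -4.8 kcal/mol: this step lies over the upper end of that span. A next step of this class computed alike: its barrier at B3LYP/def2-SVP plus the class's median, give or take 1.1 kcal/mol, is what to expect at B3LYP-D3(BJ)/def2-SVP: it held in eight of ten or more of these steps. For this step the sum is 6.0 kcal/mol and the barrier at B3LYP-D3(BJ)/def2-SVP 8.0 kcal/mol: 2.0 kcal/mol apart, outside the allowance; taken as it is, the barrier at B3LYP/def2-SVP misses that at B3LYP-D3(BJ)/def2-SVP by 3.5 kcal/mol; this step is itself among the 47 steps counted.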